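Question: how high is the barrier for the addition of `C=[N+]=[N-]` to `C=C(C)SC`, and how does that number depend on the way it is quoted?

Start from the structures as drawn. In `[CH2:4]=[N+:1]=[N-:3]` the methylene carbon C4 is joined to the central nitrogen N1, which bears the formal positive charge, and the terminal nitrogen N3 bears the formal negative charge. In `CS[C:9](C)=[CH2:2]` the alkene carbon C9 carries a methyl group and a methylthio group, while C2 is an unsubstituted methylene end. The product `CS[C@:9]1(C)[CH2:2][CH2:4][N:1]=[N:3]1` is a ring of five atoms. C4-C2 forms and N3-C9 forms, and C2-C9 and C4-N1 each drop to a single bond.

The forecaster reasoned that the carbon end of the dipole acts as the nucleophile. It thought that the sulfur lone pair feeds electron density into the alkene, and that this should slow the addition. The forecaster argued that the two groups on C9 and the lack of any activating group would push the barrier up further. For the reaction energy, the forecaster reasoned that two new single bonds are bought with one carbon-carbon pi bond and a part of the pi system of the dipole, so that a large release of energy should result. It thought that the ring and the two substituents would change this by a small amount only.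

Now the energies need a convention: the level is ωB97M-V/def2-TZVP//B3LYP-D3(BJ)/def2-SVP in the gas phase and the energies are given in electronic energy, unless something else is named; a barrier is counted from the separated molecules. With that settled, the saddle point stands at a barrier of 16.6 kcal/mol in electronic energy above the separated molecules at ωB97M-V/def2-TZVP//B3LYP-D3(BJ)/def2-SVP in the gas phase. The blind forecast of 17.0 kcal/mol for the barrier in electronic energy above the separated molecules at ωB97M-V/def2-TZVP//B3LYP-D3(BJ)/def2-SVP in the gas phase came out 0.4 kcal/mol too high, which counts as a hit. On the energy of the ring closure as a whole, the blind forecast of -35.0 kcal/mol for the reaction energy in electronic energy between the separate, relaxed molecules of the two sides at ωB97M-V/def2-TZVP//B3LYP-D3(BJ)/def2-SVP in the gas phase came out 5.0 kcal/mol too high.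

The same geometries can be evaluated with other methods: the barrier in electronic energy above the separated molecules in the gas phase, always with the saddle point and the minima on both sides as optimised at B3LYP-D3(BJ)/def2-SVP, comes to 12.3 kcal/mol at B3LYP-D3(BJ)/def2-SVP, 14.8 kcal/mol at B3LYP-D3(BJ)/def2-TZVP, 11.7 kcal/mol at PBE0-D3(BJ)/def2-SVP, 18.5 kcal/mol at ωB97X-D/def2-TZVP and 16.6 kcal/mol at ωB97M-V/def2-TZVP. Against the method of the geometry itself, in electronic energy in the gas phase, the change from B3LYP-D3(BJ)/def2-SVP to B3LYP-D3(BJ)/def2-TZVP//B3LYP-D3(BJ)/def2-SVP raises the barrier, counted from the separated molecules, by 2.4 kcal/mol. For the other functional in the same basis, in electronic energy in the gas phase, the change from B3LYP-D3(BJ)/def2-SVP to PBE0-D3(BJ)/def2-SVP//B3LYP-D3(BJ)/def2-SVP moves the barrier, counted from the separated molecules, by 0.7 kcal/mol, which counts as about the same. Next, in electronic energy in the gas phase, the change from B3LYP-D3(BJ)/def2-SVP to ωB97X-D/def2-TZVP//B3LYP-D3(BJ)/def2-SVP raises the barrier, counted from the separated molecules, by 6.2 kcal/mol.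

The medium comes at the end. For the polar solvent, going from the gas phase to a conductor-like polarizable continuum model of acetonitrile at B3LYP-D3(BJ)/def2-SVP, in electronic energy, raises the barrier, counted from the separated molecules, by 1.1 kcal/mol, whereas going from the gas phase to the SMD (solvation model based on density) continuum model of acetonitrile at B3LYP-D3(BJ)/def2-SVP, in electronic energy, moves the barrier, counted from the separated molecules, by 0.2 kcal/mol, which counts as about the same. For the nonpolar one, going from the gas phase to a conductor-like polarizable continuum model of toluene at B3LYP-D3(BJ)/def2-SVP, in electronic energy, moves the barrier, counted from the separated molecules, by 0.7 kcal/mol, which counts as about the same, and going from the gas phase to the SMD (solvation model based on density) continuum model of toluene at B3LYP-D3(BJ)/def2-SVP, in electronic energy, moves the barrier, counted from the separated molecules, by 0.6 kcal/mol, which counts as about the same.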